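The forecaster judged that the groups on these two molecules would decide how the new bonds share the work. I write the drawing down: `COC(=O)[N:6]=[N+:8]=[N-:9].O=C[CH:1]=[CH2:3]>>COC(=O)[N:6]1[N:8]=[N:9][CH2:3][C@@H:1]1C=O`. The step drawn here, read from left to right, is a 1,3-dipolar cycloaddition of an azide to an alkene. Partner A is `COC(=O)[N:6]=[N+:8]=[N-:9]`, which bears N6, N8 and N9, and partner B is `[CH2:3]=[CH:1]C=O`, which bears C1 and C3.

I read the atoms one at a time. N6 is the nitrogen that bears the ester group. N8 is the middle nitrogen of the chain. N9 is the terminal nitrogen. C1 is the alkene carbon that bears the aldehyde group. C3 is the methylene end. On the right of the arrow, N6 is bonded to C1 and N9 is bonded to C3. Two bonds form, and a ring of five atoms closes. N6-N8 drops to a single bond. C1-C3 drops to a single bond. I commit to that reading of the drawing and go on to the forecast.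

The forecaster reasoned that the aldehyde group on C1 would pull density out of the double bond, so C3 should be the electrophilic site. It reasoned that the ester group on N6 would withdraw density from that end, and it mistook N9 for the nucleophilic end, which in an azide is the substituted nitrogen, here N6. The forecaster concluded that N9-C3 should be clearly shorter than N6-C1 at the transition state. Both distances were guessed from that pairing.

Then the barrier. The forecaster assumed that both partners were electron-poor and that the orbital match would be mediocre. It expected that mismatch to cost electronic energy. It argued that locking two molecules into one ordered arrangement would add a free-energy penalty on the way up from the complex of the two partners. Last, the look of the transition state. The forecaster judged that the two new bonds would still be partial and long there. It concluded that the transition state should be central.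

Now I turn to the calculation. The path runs in one stage. I go to the saddle point. The reacting atoms form a ring of five atoms there, and the shape is s-trans: the carbonyl group on C1 has its oxygen on the side of its bond to C1 away from the double bond C1-C3. The saddle point carries a single imaginary frequency of 354i cm-1.

I take N9-C3 now. The optimised structure has N9-C3 at 2.05 Å at the transition state. The forecast of 2.10 Å for N9-C3 proved 0.05 Å too long, which counts as a hit. Now I take the bond at C1. The same structure has N6-C1 at 2.15 Å. The forecast of 2.35 Å for N6-C1 proved 0.20 Å too long. For scale I set beside them N6-C1 at 1.46 Å at the product end of the path and N9-C3 at 1.48 Å.

What does the motion at the saddle point do? Of the stretching of the two forming bonds in the imaginary mode, N6-C1 makes up 34%. Likewise, of the stretching of the two forming bonds in the imaginary mode, N9-C3 makes up 66%.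

Lengths are one view, and I want a second. By bond order is meant the Wiberg bond order in the IAO basis, by charge the IAO charge, at B3LYP-D3(BJ)/def2-SVP. The two forming bonds show an N6-C1 bond order of 0.30 at the transition state and an N9-C3 bond order of 0.42. The bonds of the old skeletons show an N6-N8 bond order of 1.38, a C1-C3 bond order of 1.48 and an N8-N9 bond order of 2.11. How far have the new bonds come? N6-C1 has covered 31% of the way to its product bond order, and N9-C3 has covered 42% of the way to its product bond order. The two forming bonds have made 37% of their change in bond order on average. The blind forecast that the transition state would be central does not hold: this is an early transition state.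

Next the charges, each atom beside itself. At N6 I find a charge of -0.30 e on N6 at the reactant end of the path and a charge of -0.21 e on N6 at the transition state. At N9 I find a charge of -0.12 e on N9 at the reactant end of the path and a charge of -0.12 e on N9 at the transition state. At C1 the calculation has a charge of -0.18 e on C1 at the reactant end of the path and a charge of -0.12 e on C1 at the transition state. At C3 I read a charge of -0.23 e on C3 at the reactant end of the path and a charge of -0.27 e on C3 at the transition state.

Now I ask what all this costs. What follows is free energy (harmonic, 1 atm) at ωB97M-V/def2-TZVP on geometries from B3LYP-D3(BJ)/def2-SVP in the gas phase, with each barrier counted from the complex of the two partners, wherever nothing else is named. The ring closure comes with a -15.7 kcal/mol reaction energy between the minima at the two ends of the path, in free energy (harmonic, 1 atm) at ωB97M-V/def2-TZVP//B3LYP-D3(BJ)/def2-SVP in the gas phase. I split the saddle point into its parts. The azide takes 23.8 kcal/mol of electronic energy to distort partner A into its transition-state shape at B3LYP-D3(BJ)/def2-SVP in the gas phase. The other molecule takes 6.8 kcal/mol of electronic energy to distort partner B into its transition-state shape at B3LYP-D3(BJ)/def2-SVP in the gas phase. Against these stands an electronic interaction energy of -16.6 kcal/mol between the two distorted partners at the transition state at B3LYP-D3(BJ)/def2-SVP in the gas phase. Next comes a barrier that comes to 14.0 kcal/mol above the separated molecules, in electronic energy at B3LYP-D3(BJ)/def2-SVP in the gas phase. One number remains, and I go straight to it. The calculation arrives at a barrier that comes to 28.7 kcal/mol above the complex of the two partners, in free energy (harmonic, 1 atm) at ωB97M-V/def2-TZVP//B3LYP-D3(BJ)/def2-SVP in the gas phase. The blind forecast of 30.0 kcal/mol for the barrier in free energy (harmonic, 1 atm) above the complex of the two partners at ωB97M-V/def2-TZVP//B3LYP-D3(BJ)/def2-SVP in the gas phase proved 1.3 kcal/mol too high, which counts as a hit.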